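Groups on and next to the reacting atoms, read off `O=C1CC[N+:2](=[CH2:6])[N-:8]1.C[CH:9]=[CH2:5]>>C[C@@H:9]1[CH2:6][N:2]2CCC(=O)[N:8]2[CH2:5]1`: N8 bears the formal negative charge and is bonded to the ring carbonyl carbon, while N2 bears the formal positive charge and holds the methylene carbon C6 by a double bond. The step drawn here, read from left to right, is a 1,3-dipolar cycloaddition of an azomethine imine to an alkene.

The left-hand molecule is a five-membered ring made of N2, N8, the carbonyl carbon and two methylene carbons, with C6 outside that ring. The other molecule is propene: C9 bears the methyl group and one hydrogen, C5 is the terminal methylene carbon, and a double bond joins the two. Two bonds form, C6-C9 and N8-C5. C6-N2 drops to a single bond, and C9-C5 drops to a single bond. What is new in the product is a second five-membered ring, N2, C6, C9, C5 and N8, fused to the old ring through N2 and N8. Both nitrogens are now neutral, C6 and C5 are ring methylene carbons, and C9 is a stereocentre carrying its methyl group.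

One level throughout, B3LYP-D3(BJ)/def2-SVP, gas phase, geometries and harmonic frequencies included; in this class two molecules meet at the saddle point; each barrier is taken from the separated molecules. To the electronic barrier is added the change in zero-point energy, the energy that a molecule's vibrations keep even at absolute zero. This step shows 7.3 kcal/mol as electronic barrier and 9.1 kcal/mol with zero-point energy, hence a correction of +1.8 kcal/mol. The class is counted over 339 steps: their median correction is +1.6 kcal/mol, and four in five of them fall between +1.2 kcal/mol and +1.8 kcal/mol; the step told here lies at the upper end of that range. The rule to carry over: electronic barrier plus 1.6 kcal/mol gives the barrier with zero-point energy, within 0.4 kcal/mol for at least four in five counted steps. The rule's answer for this step is 8.9 kcal/mol, the calculated barrier 9.1 kcal/mol; they part by 0.2 kcal/mol: inside the margin.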